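In the ring `C[c:9]1[n:1][n:10][cH:6][n:8][n:4]1` a methyl group sits on C9 and a hydrogen on C6. In the alkene `COC(=O)O[CH:11]=[CH2:3]` an oxygen of the methoxycarbonyloxy group is bonded directly to C11, and C3 carries two hydrogens. The reaction as drawn is `C[c:9]1[n:1][n:10][cH:6][n:8][n:4]1.COC(=O)O[CH:11]=[CH2:3]>>COC(=O)O[C@@H:11]1[C@@:9]2(C)[N:1]=[N:10][C@H:6]([N:8]=[N:4]2)[CH2:3]1`. Two bonds form, C9-C11 and C6-C3, and C11-C3 drops to a single bond. The hydrogen member has `[CH2:11]=[CH2:3]` as its alkene, with a hydrogen on C11 in place of the group. The one change stands on an atom that gains a bond.

What should that group do to the barrier? The forecaster reasoned that an electron-poor ring would react best with an electron-rich alkene. It reasoned that an oxygen lone pair on C11 would raise the filled orbital of the alkene. The forecaster thought the carbonyl of the group would blunt that donation, but that the oxygen would still donate on balance. A penalty from the group sitting near the methyl on C9 should take off part of the gain, and it should not reverse it. The forecaster concluded that the methoxycarbonyloxy member would have the lower barrier, and it guessed how wide the gap would be.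

What follows is electronic energy at ωB97M-V/def2-TZVP on geometries from B3LYP-D3(BJ)/def2-SVP in the gas phase wherever nothing else is named, with each barrier counted from the separated molecules. On the direction of the change, the blind forecast that the methoxycarbonyloxy member would have the lower barrier does not hold: the barrier in electronic energy above the separated molecules at ωB97M-V/def2-TZVP//B3LYP-D3(BJ)/def2-SVP in the gas phase for the methoxycarbonyloxy member, 18.5 kcal/mol, is higher than that for the hydrogen member, 12.3 kcal/mol. The blind forecast of 3.0 kcal/mol for the gap by which the methoxycarbonyloxy member would lie below the other, both barriers taken in electronic energy above the separated molecules at ωB97M-V/def2-TZVP//B3LYP-D3(BJ)/def2-SVP in the gas phase, came out 9.2 kcal/mol too large. In the calculation, the barrier in electronic energy above the separated molecules at ωB97M-V/def2-TZVP//B3LYP-D3(BJ)/def2-SVP in the gas phase of the methoxycarbonyloxy member lies 6.2 kcal/mol above that of the hydrogen member.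

Now the transition states of the two members, one bond at a time. Bond orders are Wiberg bond orders in the IAO basis and charges are IAO charges, at B3LYP-D3(BJ)/def2-SVP. The group stands on C11. The bond to ask about is C9-C11. C9-C11 at the transition state of the hydrogen member, 2.17 Å, is shorter than that bond at the transition state of the methoxycarbonyloxy member, 2.24 Å. At the other end of the alkene stands C6-C3. C6-C3 at the transition state of the methoxycarbonyloxy member, 2.01 Å, is shorter than that bond at the transition state of the hydrogen member, 2.13 Å.

How do the two bonds compare within each member? C9-C11 at the transition state of the hydrogen member, 2.17 Å, is longer than C6-C3, 2.13 Å, and C6-C3 and C9-C11 are about equally far along at the transition state of the hydrogen member. For the methoxycarbonyloxy member, C6-C3 at the transition state of the methoxycarbonyloxy member, 2.01 Å, is shorter than C9-C11, 2.24 Å. Placed along the path, the transition state of the hydrogen member is early, and the transition state of the methoxycarbonyloxy member is central.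

Where does the step end? At the far side of the path, the reaction energy in electronic energy between the separate, relaxed molecules of the two sides at ωB97M-V/def2-TZVP//B3LYP-D3(BJ)/def2-SVP in the gas phase for the methoxycarbonyloxy member, -24.6 kcal/mol, is higher than that for the hydrogen member, -27.8 kcal/mol.

Charge comes next, atom by atom. On the ring carbons, the charge on C9 at the transition state of the hydrogen member, 0.20 e, is more positive than that at the transition state of the methoxycarbonyloxy member, 0.17 e, and the charge on C6 at the transition state of the hydrogen member, 0.05 e, and that at the transition state of the methoxycarbonyloxy member, 0.06 e, are about the same. On the carbon that bears the group, the charge on C11 at the transition state of the methoxycarbonyloxy member, 0.07 e, is more positive than that at the transition state of the hydrogen member, -0.26 e. The remaining reacting atom is C3, the methylene end of the alkene. The charge on C3 at the transition state of the hydrogen member, -0.25 e, is more positive than that at the transition state of the methoxycarbonyloxy member, -0.30 e.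

Does the charge on C3 go along with the barrier here?

In this pair the lower barrier in electronic energy above the separated molecules at ωB97M-V/def2-TZVP//B3LYP-D3(BJ)/def2-SVP in the gas phase goes with the less negative charge on C3 at the transition state.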